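Which bonds change, and between which atoms, in the step `O=[c:4]1[o:5][n:3][c:2](-[c:6]2ccc(C3OCCO3)nc2)[o:7]1>>O=[C:4]=[O:5].c1c[c:6]([N:3]=[C:2]=[O:7])cnc1C1OCCO1`?

As drawn, from left to right, this step is a loss of carbon dioxide from a dioxazolone to an isocyanate (the Lossen type).

The bond C6-N3 has to form, the bonds C6-C2, N3-O5 and C4-O7 have to break, and C2-O7 and O5-C4 each rise to a double bond. The reactant `O=[c:4]1[o:5][n:3][c:2](-[c:6]2ccc(C3OCCO3)nc2)[o:7]1` is a dioxazolone joined to a pyridine ring. The dioxazolone is a five-membered ring that runs C4, O5, N3, C2, O7 and back to C4. C4 lies between the two ring oxygens O5 and O7 and bears a doubly bonded oxygen outside the ring. N3 lies between O5 and C2. C2 lies between N3 and O7 and carries the pyridine ring through C6, one of the carbons of that six-membered ring. One carbon separates the pyridine nitrogen from C6. The carbon para to C6, next to the pyridine nitrogen, bears a five-membered cyclic acetal of two oxygens and three carbons, attached through the carbon between its oxygens. The pyridine ring and the acetal hold one reacting atom, C6, and stand unchanged on both sides of the arrow.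

The one reactant gives two products. The product `O=[C:4]=[O:5]` is carbon dioxide: C4 now bears O5 and the oxygen that stood outside the ring, each by a double bond. The product `[O:7]=[C:2]=[N:3][c:6]1ccc(C2OCCO2)nc1` is the isocyanate: C6 now bears N3 in place of C2, and C2 bears N3 and O7.

B3LYP-D3(BJ)/def2-SVP, gas phase, for energies, geometries and harmonic frequencies alike; in this class one molecule passes through the saddle point, and both barriers count from the reactant at its lowest located minimum. The energy that vibrations keep at absolute zero, the zero-point energy, differs between starting point and saddle point: that difference is added. This reaction's barrier: 42.1 kcal/mol in electronic energy, 38.8 kcal/mol with zero-point energy; the correction is -3.3 kcal/mol. Over 233 counted reactions of the class: a median of -3.2 kcal/mol, -3.3 kcal/mol to -3.0 kcal/mol for four in five. Among these reactions a correction of -3.2 kcal/mol brought the electronic barrier to the one with zero-point energy, within a margin of 0.2 kcal/mol, in at least four cases in five. Here: 38.9 kcal/mol with the median correction, 38.8 kcal/mol by the calculation: 0.1 kcal/mol apart, inside the margin.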